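In the reaction as drawn, `CC/[C:4]([N:5]=[N+:8]=[N-:6])=[N:2]\C>>CC[c:4]1[n:5][n:8][n:6][n:2]1C`, an ethyl group sits on C4 and a methyl group on N2. As drawn, from left to right, this step is an azide-tetrazole ring closure. The reactant is an open-chain molecule in which C4 carries a double bond to N2 and an azide group attached through N5. The azide group runs from N5 through the positively charged N8 to the negatively charged terminal N6. The product is a neutral five-membered ring of one carbon and four nitrogen atoms, a tetrazole. The ring atoms stand in the sequence C4, N5, N8, N6, N2. N2-N6 is the one new bond on the product side, and it closes the ring. No connection between atoms is gone. In one alternating drawing of the ring, N2-C4 and N5-N8 drop to single bonds and C4-N5 rises to a double bond. The two formal charges of the azide group are absent from the product as drawn. The ethyl and methyl groups stand on neighbouring ring atoms in the product. The level is B3LYP-D3(BJ)/def2-SVP in the gas phase, for geometries and harmonic frequencies too; both reaction energies are taken between the reactant and the product, each at its lowest located minimum, the reactant side's energy being taken off the product side's; the class is one in which one molecule becomes another. This step has an electronic reaction energy of -17.1 kcal/mol; with zero-point energy it stands at -15.6 kcal/mol: a correction of +1.5 kcal/mol. Zero-point energy is what vibrations hold even at absolute zero; the number of molecules stays the same, so no free motion is traded for vibration: the correction comes from vibrations that have grown stiffer or softer. Taking every class together, over 14,077 computed steps in which one molecule becomes another, none larger than 26 non-hydrogen atoms, the corrections have their median at 0.0 kcal/mol; -0.9 kcal/mol to +1.8 kcal/mol holds four in five; without a class to go by, the estimate is the electronic reaction energy itself, give or take 1.8 kcal/mol. Set apart as this class, 401 counted steps show a median correction of +1.0 kcal/mol, with +0.9 kcal/mol to +1.7 kcal/mol for four in five; the step told here stands inside that range. With the class known, add 1.0 kcal/mol to a further step's electronic reaction energy to get the one with zero-point energy, with a margin of 0.7 kcal/mol (how far that range reaches from its median); the margins told here describe the correction's spread, not the reaction energy's accuracy. On this step the coarser rule adds nothing: -17.1 kcal/mol against -15.6 kcal/mol computed, 1.5 kcal/mol apart, inside the coarser rule's margin of 1.8 kcal/mol. Worked with the class's median, -17.1 kcal/mol plus 1.0 kcal/mol comes to -16.1 kcal/mol, 0.5 kcal/mol from the computed -15.6 kcal/mol, inside the class's margin of 0.7 kcal/mol; the nearer estimate is the class's.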